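Looking at `O=[C:4](O)[CH:6](O)O.C=[C:5]=[CH2:1]>>C=[C:5]([CH2:1][C:4](=O)O)[CH:6](O)O`, the forecaster thought of a four-centre insertion, in which one motion would carry a pi system across a carbon-carbon sigma bond. Partner A is `O=[C:4](O)[CH:6](O)O`, which bears C4 and C6, and partner B is `C=[C:5]=[CH2:1]`, which bears C1 and C5. In partner A, C4 is the carboxylic acid carbon and C6 carries two hydroxy groups and a hydrogen. In partner B, C5 is the central carbon of the three-carbon chain and C1 is one of its ends. As drawn, C6-C4 breaks, C6-C5 and C1-C4 form, and C1-C5 drops to a single bond. The four reacting atoms C1, C4, C5 and C6 make a ring of four atoms at the transition state. The product `C=[C:5]([CH2:1][C:4](=O)O)[CH:6](O)O` has C1 as the link between C5 and the acid carbon C4, while C6 keeps its two hydroxy groups.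

The forecaster judged this a thermally disfavoured process, with an unactivated pi system cleaving a sigma bond. It reasoned that no heteroatom lone pair could shuttle electrons through the ring, and that no ionic or radical intermediate would be available. The sigma bond should have to stretch before the new bonds gained strength, and the forecaster concluded that the step would demand a great deal of energy. The forecaster thought that the oxygens on C4 and C6 should offer limited help, and it still expected a barrier beyond thermal reach. For the saddle point, the forecaster expected C6-C4 to be stretched substantially. It assumed that C1-C4 would remain the longer of the two, since C1 should be the less reactive terminus. With one bond largely broken and two partly formed, the structure should resemble neither end of the path, and the forecaster concluded that it would be central.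

The first question is the height of the saddle point. Energies are given in electronic energy at ωB97M-V/def2-TZVP//B3LYP-D3(BJ)/def2-SVP in the gas phase, unless something else is named, and a barrier is counted from the separated molecules. The energy of that point can be divided between the two partners and their contact. The 70.7 kcal/mol of electronic energy to distort partner A, the 16.8 kcal/mol of electronic energy to distort partner B and the electronic interaction energy of -4.4 kcal/mol between them add up to the barrier of 83.1 kcal/mol in electronic energy above the separated molecules at B3LYP-D3(BJ)/def2-SVP in the gas phase. Better functionals and a larger basis can then be applied to the same structures. The barrier in electronic energy above the separated molecules in the gas phase, always with the saddle point and the minima on both sides as optimised at B3LYP-D3(BJ)/def2-SVP, comes to 83.1 kcal/mol at B3LYP-D3(BJ)/def2-SVP, 87.3 kcal/mol at M06-2X/def2-TZVP and 87.2 kcal/mol at ωB97M-V/def2-TZVP. The blind forecast of 72.0 kcal/mol for the barrier in electronic energy above the separated molecules at ωB97M-V/def2-TZVP//B3LYP-D3(BJ)/def2-SVP in the gas phase was 15.2 kcal/mol too low.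

Geometry comes next. The saddle point has a single imaginary frequency of 923i cm-1. Within that mode, C6-C4 makes up 65% of the stretching of the three forming and breaking bonds in the imaginary mode, C1-C4 makes up 23% of the stretching of the three forming and breaking bonds in the imaginary mode and C6-C5 makes up 12% of the stretching of the three forming and breaking bonds in the imaginary mode. The breaking bond appears in the calculation with C6-C4 measuring 1.53 Å at the reactant end of the path and C6-C4 measuring 1.92 Å at the transition state. The forecast of 2.05 Å for C6-C4 was 0.13 Å too long, which counts as a hit. Of the two new bonds, the one to the end carbon comes with C1-C4 measuring 1.58 Å and C1-C4 measuring 1.52 Å at the product end of the path. The blind forecast of 2.20 Å for C1-C4 at the transition state was 0.62 Å too long. The other new bond stands with C6-C5 measuring 2.50 Å and C6-C5 measuring 1.52 Å at the product end of the path. The guess that C1-C4 would be the longer of the two new bonds at the transition state does not hold.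

The remaining questions concern electrons and bond progress, and here by bond order is meant the Wiberg bond order in the IAO basis, by charge the IAO charge, at B3LYP-D3(BJ)/def2-SVP. At the acid carbon the computed values are a charge of 0.51 e on C4 at the reactant end of the path and a charge of 0.46 e on C4 at the transition state. Its neighbour in partner A has a charge of 0.24 e on C6 at the reactant end of the path and a charge of 0.16 e on C6 at the transition state. Across the ring, partner B has a charge of 0.05 e on C5 at the reactant end of the path and a charge of 0.22 e on C5 at the transition state. Its end carbon has a charge of -0.34 e on C1 at the reactant end of the path and a charge of -0.30 e on C1 at the transition state. The frontier orbitals place the two partners as follows in energy: partner A has the HOMO of partner A at -7.6 eV at B3LYP-D3(BJ)/def2-SVP and the LUMO of partner A at -0.3 eV at B3LYP-D3(BJ)/def2-SVP, and partner B has the HOMO of partner B at -7.4 eV at B3LYP-D3(BJ)/def2-SVP and the LUMO of partner B at 0.2 eV at B3LYP-D3(BJ)/def2-SVP. Between the partners, the gap from the HOMO of partner B to the LUMO of partner A at B3LYP-D3(BJ)/def2-SVP, 7.1 eV, is smaller than the gap from the HOMO of partner A to the LUMO of partner B at B3LYP-D3(BJ)/def2-SVP, 7.9 eV. In the saddle point itself, partner B has given up 0.38 e of charge at the transition state, and partner A has taken up 0.38 e of charge at the transition state.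

Bond orders then describe the look of the saddle point. The optimised structure has a bond order of 0.80 for C1-C4 at the transition state, a bond order of 0.53 for C6-C4 and a bond order of 0.16 for C6-C5. The remaining bond in the ring, C1-C5, shows a bond order of 1.15 for C1-C5. Measured against the two ends of the path, C1-C4 has covered 84% of the way to its product bond order, C6-C4 has covered 42% of the way to its product bond order and C6-C5 has covered 17% of the way to its product bond order. Along the path the bonds change in one stage, and along the path C1-C4 changes before C6-C4. On average the three forming and breaking bonds stand at 47% of their change in bond order at the transition state. The blind forecast that the transition state would be central holds: the saddle point is central.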